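How high is the barrier of this step, and how far does that number differ from one level of theory to the next?

Let us begin with the drawing: `c1ccc([N+:4](=[CH2:2])[O-:8])cc1.c1coc([C:9]#[CH:7])c1>>c1ccc([N:4]2[CH2:2][CH:7]=[C:9](c3ccco3)[O:8]2)cc1`. On the left, a phenyl ring sits on N4, which carries a formal positive charge. N4 also bears O8, with a formal negative charge, and is double-bonded to the methylene end C2. In the partner, a furan ring sits on C9, the inner carbon of the triple bond, while C7 is the terminal carbon and carries one hydrogen. Two bonds must form: C2-C7 and O8-C9. C2-N4 drops to a single bond, and C7-C9 is drawn triple on the left and double on the right. The phenyl ring stays on N4 and the furan ring stays on C9.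

The step drawn here, read from left to right, is a 1,3-dipolar cycloaddition of a nitrone to an alkyne.

At the saddle point, the reacting atoms form a ring of five atoms. The saddle point and the minima on both sides were optimised at B3LYP-D3(BJ)/def2-SVP, and every other level here is a single point on those geometries. The setting, unless another is named: electronic energy, B3LYP-D3(BJ)/def2-SVP, the gas phase, with a barrier measured from the separated molecules.

So two questions are open. What barrier does each level give for this one saddle point? And how far does each number lie from the one at the geometry's own level?

Take the barriers one functional after another, and within a functional one basis set after another. In the calculation, with the saddle point and the minima on both sides kept as optimised at B3LYP-D3(BJ)/def2-SVP, the barrier in electronic energy above the separated molecules in the gas phase comes to 3.1 kcal/mol at B3LYP-D3(BJ)/def2-SVP, 9.1 kcal/mol at B3LYP/6-31G(d), 7.4 kcal/mol at B3LYP-D3(BJ)/def2-TZVP, 6.3 kcal/mol at M06-2X/6-31G(d), 10.3 kcal/mol at M06-2X/def2-TZVP and 5.9 kcal/mol at PBE0-D3(BJ)/def2-TZVP.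

Now the reaction energies, in the same order. The geometry's own level gives a -56.1 kcal/mol reaction energy between the separate, relaxed molecules of the two sides, in electronic energy at B3LYP-D3(BJ)/def2-SVP in the gas phase. Next in line stands a -50.6 kcal/mol reaction energy between the separate, relaxed molecules of the two sides, in electronic energy at B3LYP/6-31G(d)//B3LYP-D3(BJ)/def2-SVP in the gas phase, and beside it a -47.7 kcal/mol reaction energy between the separate, relaxed molecules of the two sides, in electronic energy at B3LYP-D3(BJ)/def2-TZVP//B3LYP-D3(BJ)/def2-SVP in the gas phase. Then come a -60.2 kcal/mol reaction energy between the separate, relaxed molecules of the two sides, in electronic energy at M06-2X/6-31G(d)//B3LYP-D3(BJ)/def2-SVP in the gas phase and a -53.4 kcal/mol reaction energy between the separate, relaxed molecules of the two sides, in electronic energy at M06-2X/def2-TZVP//B3LYP-D3(BJ)/def2-SVP in the gas phase. The series closes with a -57.6 kcal/mol reaction energy between the separate, relaxed molecules of the two sides, in electronic energy at PBE0-D3(BJ)/def2-TZVP//B3LYP-D3(BJ)/def2-SVP in the gas phase.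

What remains is the shift of each barrier against the geometry's own level. Starting the same order again, from B3LYP-D3(BJ)/def2-SVP to B3LYP/6-31G(d)//B3LYP-D3(BJ)/def2-SVP the barrier, counted from the separated molecules, rises by 6.0 kcal/mol; both barriers are in electronic energy in the gas phase. Next, from B3LYP-D3(BJ)/def2-SVP to B3LYP-D3(BJ)/def2-TZVP//B3LYP-D3(BJ)/def2-SVP the barrier, counted from the separated molecules, rises by 4.3 kcal/mol; both barriers are in electronic energy in the gas phase. Turning the page to the third pair of numbers, from B3LYP-D3(BJ)/def2-SVP to M06-2X/6-31G(d)//B3LYP-D3(BJ)/def2-SVP the barrier, counted from the separated molecules, rises by 3.2 kcal/mol; both barriers are in electronic energy in the gas phase. With the same functional on the triple-zeta basis named there, from B3LYP-D3(BJ)/def2-SVP to M06-2X/def2-TZVP//B3LYP-D3(BJ)/def2-SVP the barrier, counted from the separated molecules, rises by 7.2 kcal/mol; both barriers are in electronic energy in the gas phase. Finally, from B3LYP-D3(BJ)/def2-SVP to PBE0-D3(BJ)/def2-TZVP//B3LYP-D3(BJ)/def2-SVP the barrier, counted from the separated molecules, rises by 2.8 kcal/mol; both barriers are in electronic energy in the gas phase.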